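Every bond stays where it is on both sides of the step: the start and the end are drawn alike, with the same atoms joined in the same order. You asked what it takes to turn these two amides over, and the answer begins with the drawings. Here is case A: `O=C(O)c1ccn[c:7]([NH:5][C:2](=[O:1])[C@@H:3](n2cnc(C(F)(F)F)c2)[CH2:4]C2CCCC2)c1`. Here is case B: `NS(=O)(=O)[C@@H](Cc1cc[c:9]([NH:10][C:15](=[O:13])[C:14](O)=[O:11])[cH:12]c1)c1nc2ccccc2o1`.

The step, each time, is a rotation around the bond from carbon to nitrogen in an N-aryl amide. At the moving part, both drawings share one pattern: a carbonyl carbon joined to a nitrogen, and that nitrogen carrying a hydrogen and an aromatic ring carbon. In case A, the axis is C2-N5, with O1 on C2 and with H5 and C7 on N5. C7 belongs to a pyridine ring and has the ring nitrogen as a neighbour, while C3 on the carbonyl side is a saturated carbon bearing an imidazole ring. In case B, the axis is C15-N10, with O13 on C15 and with H10 and C9 on N10. C9 belongs to a benzene ring, while C14 on the carbonyl side is the carbon of a carboxylic acid, and O11 is its carbonyl oxygen. The source of both energies and geometries is a neural network potential named OrbMol v2.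

Take case A from start to end. C7 and H5 of case A trade places: C7 is on the side of O1 at the start, H5 at the end. The torsion angle O1-C2-N5-H5 of case A moves from about 180° through 95° at the saddle to about 10°. The torsion angle O1-C2-N5-C7 of case A reads -55° in the transition state, against about 0° at the start and about -175° at the end. At the start C2-N5 of case A is 1.36 Å, at the saddle point 1.43 Å, at the end 1.37 Å. The sum of the three bond angles at N5 of case A is 360° at the start, about 355° in the transition state and 360° at the end. Now look beyond the axis. C7-N5 of case A turns as well on the way, and a turn about C2-C3 of case A comes with the motion. The dihedral angle N5-C2-C3-C4 of case A goes from about 155° at the start to 61° in the transition structure and to about 175° at the end.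

Case B comes next, atom by atom. The side of O13 of case B is held by C9 at the start and by H10 at the end. The torsion angle O13-C15-N10-H10 of case B reads 66° in the transition state, against about 180° at the start and about 5° at the end. At the start the torsion O13-C15-N10-C9 of case B is about 0°, at the saddle point -61°, at the end about -175°. At the saddle point C9 and H10 of case B straddle the carbonyl plane and lean toward O13. At the transition state C15-N10 of case B comes to 1.43 Å; it is 1.35 Å at the start and 1.36 Å at the end. At the saddle point the total of the bond angles around N10 of case B comes to about 335°; it is 360° at the start and 360° at the end. Keep an eye on the acid group beside the amide. At the transition state H10···O11 of case B comes to 3.9 Å; it is 2.2 Å at the start and 3.9 Å at the end. C9-N10 of case B turns as well on the way, and C15-C14 of case B turns as well on the way. At the transition state the twist about C9-N10 (zero when flat) of case B comes to about 45°; it is about 0° at the start and about 50° at the end. The tilt about C15-C14, counted from flat, of case B goes from about 5° at the start to about 70° at the saddle point and to about 65° at the end.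

Now for the energies. Counting starts at the first minimum, in gas-phase electronic energy. The calculation returns a barrier of 16.1 kcal/mol for case A and a 22.2 kcal/mol barrier for case B. Each barrier comes from one starting conformer only. Counted from the start, the final form of case A is 1.8 kcal/mol higher, which leaves 14.3 kcal/mol for the reverse step of case A. The end of case B lies 6.7 kcal/mol above the start, with 15.5 kcal/mol for the reverse step of case B remaining. Case B has the higher barrier, 6.1 kcal/mol above that of case A.

Look now at the outer ends of each drawing: the cyclopentyl and imidazole groups in case A, the benzoxazole and sulfonamide groups in case B. These molecules differ in more than the groups next to the axis. Read the path with the same care. Each molecule has a single located saddle point here, and others may exist. One last word concerns the source of these energies. OrbMol v2 approximates ωB97M-V with def2-TZVPD.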